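`C[C:3]1=[CH:6][CH2:5][S:2][CH:1]=[CH:8]1`

What sits at the reacting atoms? You have a six-membered ring with one sulfur in it, so look at the neighbours of S2: on one side C5, a methylene carbon with two hydrogens, and on the other C1, which bears one hydrogen and a double bond to C8. A methyl group sits on C3, and C3 carries a ring double bond to C6. Here is the step as drawn: `C[C:3]1=[CH:6][CH2:5][S:2][CH:1]=[CH:8]1>>C/[C:3]([CH:6]=[CH2:5])=[CH:8]/[CH:1]=[S:2]`. As drawn, from left to right, this step is a six-electron ring opening of a 2H-thiopyran, in which the bond from sulfur to the saturated ring carbon breaks, to an open-chain thiocarbonyl compound with a cis middle double bond. Where does the ring open? S2-C5 breaks. And what is new in the open chain? S2-C1 rises to a double bond, which makes the thiocarbonyl end. C5-C6 rises to a double bond, with C5 now a methylene end. C3-C8 rises to a double bond. C6-C3 drops to a single bond, and C8-C1 drops to a single bond. Electronic energies in the gas phase, barriers from the reactant at its lowest located minimum; both levels on geometries from B3LYP-D3(BJ)/def2-SVP. From B3LYP-D3(BJ)/def2-SVP to ωB97M-V/def2-TZVP this step's barrier goes from 23.9 kcal/mol to 31.5 kcal/mol: by +7.6 kcal/mol. In its class the 290 steps computed alike have a median move of +8.0 kcal/mol; between +7.2 kcal/mol and +8.5 kcal/mol fall eight of ten moves: this step lies inside that span. The ωB97M-V/def2-TZVP barrier of a next step computed alike is estimated from its B3LYP-D3(BJ)/def2-SVP barrier by adding the class's median, and 0.8 kcal/mol is the allowance: of the steps counted, eight of ten or more bear that out. With no median added, this step's two barriers, 23.9 kcal/mol and 31.5 kcal/mol, are 7.6 kcal/mol apart; the class's median added gives a sum of 31.9 kcal/mol, 0.4 kcal/mol away: within the allowance. This step belongs to the 290 steps counted.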